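Problem. The reaction is `O=C[C@@H:6]1[O:2][CH2:7]1>>[O-]C=[C:6]=[O+:2][CH3:7]`. How high is the barrier, and what are the lengths of C7-H6, C6-H6 and C6-C7 at the transition state? The answer is wanted in the following convention. The saddle point and the energies at B97-D3/def2-mSVP are those of the data set of Grambow, Pattanaik and Green: electronic energies with zero-point energy in the gas phase, each side as the set optimised it. The set checked that the motion of the imaginary mode fits the bonds that change and reports no path followed down from the saddle point. Bond orders (Wiberg, IAO basis) and IAO charges are ours, at B3LYP-D3(BJ)/def2-SVP on the set's geometries, as is any energy named at that level.

Solution. Read the structures as drawn. The reactant `O=C[C@H:6]1[CH2:7][O:2]1` is an epoxide, a ring of three atoms made of C6, O2 and C7, and C6 carries H6 and the formyl group. In the product `[CH3:7][O+:2]=[C:6]=C[O-]` the ring is gone, C7 has become a methyl group on O2, and the former H6 sits on C7. So C6-C7 breaks, C6-H6 breaks and C7-H6 forms. The reacting atoms C6, H6 and C7 form a ring of three atoms at the transition state.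

What would one say without a computer? The forecaster reasoned that the product is a carbene-like species of high energy. It reasoned that cleaving the ring carbon-carbon bond is costly on its own, and that coupling it to a geometrically awkward hydrogen shift would add to the cost. The formyl group was expected to help somewhat by spreading out the electron density that develops on C6. The barrier should therefore remain high in the forecaster's view. For the geometry, the forecaster argued that H6 would have to bridge two carbons that are moving apart, so both partial bonds should be noticeably stretched. It expected H6 to sit further from C6 than from C7.

Now the computed energies. The climb comes out as a barrier of 73.6 kcal/mol above the reactant. On that height: the blind forecast of 85.0 kcal/mol for the barrier came out 11.4 kcal/mol too high. The two sides differ by a reaction energy that comes to 38.9 kcal/mol. The way back has a reverse barrier of 34.7 kcal/mol above the product.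

Next, the position of H6. The optimised saddle point has 1.19 Å for C7-H6 and 1.55 Å for C6-H6 and 1.83 Å for C6-C7 at the transition state. The forecast of 1.35 Å for C7-H6 came out 0.16 Å too long. For the bond to the carbon that gives up the hydrogen, the forecast of 1.45 Å for C6-H6 came out 0.10 Å too short, which counts as a hit.

How far have the bonds changed there? In bond-order terms, the three forming and breaking bonds have made 69% of their change in bond order on average.

The answer: a barrier of 73.6 kcal/mol above the reactant at B97-D3/def2-mSVP; C7-H6 at 1.19 Å and C6-H6 at 1.55 Å and C6-C7 at 1.83 Å at the transition state.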